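A: Look at the structures: `Oc1cc(C(C)C)c2C(C(=C(C(c2c1[CH:9]=[O:5])=O)O)C)=O.C1CC[N:3]([C:8]2CCCC[CH:11]=2)[C@@H]1[C:7](=O)[OH:4]>>Oc1cc(C(C)C)c2C(C(C)=C(O)C(c2c1[C@H:9]([C@@H:11]1CCCC/[C:8]1=[N+:3]1\[C@@H](CCC1)[C:7](=O)[O-:4])[OH:5])=O)=O`. The forecaster's first thought was that C11 should attack C9 while O4 should pass H4 to O5.

B: What does the drawing itself say?

A: The change drawn is an addition of a proline enamine to an aldehyde. Two bonds form, C9-C11 and O5-H4, and H4-O4 breaks. In the product C8-C11 turns into a single bond, N3-C8 rises to a double bond, and C9-O5 becomes single. The product bears a positive charge on N3 and a negative charge on O4.

B: What did the forecaster make of the aldehyde?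

A: The forecaster judged the aldehyde to be strongly activated by an electron-poor ring fused to a quinone.

B: Was there anything against that?

A: The forecaster reasoned that the peri quinone carbonyl and the ortho hydroxyl group would twist the aldehyde and hinder the incoming cyclohexene ring. The forecaster concluded that activation and hindrance should partly offset each other in the barrier.

B: And the proton, with the step in the gas phase?

A: The forecaster argued that charge separation should be costly in the gas phase, so the proton should move substantially as the carbon-carbon bond forms. The forecaster thought that this would avoid a naked alkoxide.

B: How far along did it picture each bond?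

A: The forecaster reasoned that an activated electrophile should give a fairly early transition state in carbon-carbon bond formation. The forecaster expected the increasingly basic O5 to draw the proton strongly, with its transfer well advanced. O5-H4 should be close to shared but leaning toward O5.

B: Then over to the calculation.

A: OrbMol v2 (a neural network potential) provided both geometries and energies. Numbers mean gas-phase free energy (Grimme's treatment of low modes, 298 K, 1 atm), counted from the two partners' complex. A single arrangement and conformer of the partners was followed, and a lower one may exist.

B: How high is the step?

A: The calculation returns a barrier of 13.1 kcal/mol. The blind forecast of 13.0 kcal/mol for the barrier was 0.1 kcal/mol too low.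

B: And the two sides of the step?

A: Next comes a 1.4 kcal/mol reaction energy from one end of the path to the other.

B: What does the saddle point have at the new carbon-carbon bond?

A: The computed structure shows C9-C11 measuring 2.03 Å at the saddle point. On this distance, the guess of 2.00 Å for C9-C11 turned out 0.03 Å too short. The product carries a C9-C11 distance of 1.57 Å in the path's last minimum.

B: How far have the bonds around it changed?

A: Wiberg bond orders are those of GFN2-xTB. The saddle point has a bond order of 0.40 for C9-C11 in the transition state. Around C11 and N3 it shows a bond order of 1.33 for C8-C11 and a bond order of 1.37 for N3-C8. The two oxygen sites show a bond order of 1.38 for C9-O5 and a bond order of 1.22 for O4-C7.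

B: And the proton between O4 and O5?

A: Its two contacts at the saddle point carry a bond order of 0.74 for H4-O4 and a bond order of 0.10 for O5-H4. The reactant has an H4-O4 distance of 0.98 Å at the path's start, and the saddle point has H4-O4 of length 1.00 Å at the saddle. The product has an O5-H4 separation of 1.00 Å in the path's last minimum. The saddle point places O5-H4 at 1.63 Å at the transition state. The forecast of 1.22 Å for O5-H4 turned out 0.41 Å too short. The potential was trained to match ωB97M-V with def2-TZVPD. The energy of the saddle point was lowered by three tenths of a kcal/mol, to agree with DFT on like steps. The drawing leaves out a hydrogen bond from a hydroxyl hydrogen of the substrate to O5, present at all three points.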